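A: The forecaster could see the drawn structures and which bonds change, and it could see no number of the calculation.

B: Draw the step.

A: `c1cc(O[C@@H]2O[C@@H]([C@H:3]([O:4][C:2](=[O:1])C)[C@H:6]([C@H]2OC(=O)C)O)CO)ccc1C(c1ccc([N+]([O-])=O)cc1)=O>>c1(O[C@@H]2O[C@@H]([CH:3]=[C:6]([C@H]2OC(C)=O)O)CO)ccc(C(c2ccc(cc2)[N+](=O)[O-])=O)cc1.[C:2](C)(=[O:4])[OH:1]`

As drawn, the step is a loss of acetic acid from an acetate.

B: Read the structures for me.

A: In the reactant C3 carries the acetate through O4, and O1 is the carbonyl oxygen of that acetate. The ring neighbour C6 carries H6 and a hydroxyl group. C3-O4 and C6-H6 break, and O1-H6 forms. C2-O1 drops to a single bond, O4-C2 becomes a double bond, and C3-C6 becomes a double bond in the ring.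

B: What did the forecaster make of that?

A: The forecaster reasoned that O1 would reach across to H6 in a cyclic arrangement. It reasoned that C3-O4 would stretch well ahead of proton transfer. The forecaster argued that in the gas phase the acetate would have to leave through internal polarisation. It expected some cationic character on C3 and some anionic character on the departing acetate.

B: What would help or hinder that?

A: The forecaster judged that the electron-withdrawing neighbours of C3 would disfavour positive charge there. The hydroxyl group on C6 should donate into the developing double bond. The flattening of the ring should cost something. The forecaster concluded that these costs would roughly cancel the hydroxyl benefit.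

B: And the two bonds that break?

A: The forecaster expected C3-O4 to be strongly stretched at the transition state. It expected C6-H6 to be moderately stretched.

B: Now the calculation.

A: The neural network potential OrbMol v2 supplied the coordinates and energies. The potential imitates ωB97M-V in def2-TZVPD. A small network trained on related steps at the potential's target DFT level corrected the electronic energies. Gas-phase free energy (1 atm, 298 K, Grimme's treatment of low modes) is meant, counted from the path's first minimum.

B: How do reactant and products compare?

A: This step carries a -7.6 kcal/mol reaction energy from the first minimum to the last, with the products together as one complex.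

B: How high is the climb?

A: This step has an activation barrier of 40.4 kcal/mol. The blind forecast of 43.0 kcal/mol for the barrier lay 2.6 kcal/mol too high. One initial conformer underlies the barrier.

B: What about the bond that forms?

A: The optimised structures have O1-H6 measuring 1.39 Å at the transition state and O1-H6 at 0.98 Å at the product end. GFN2-xTB provided the Wiberg bond orders.

B: Then what about the bonds around C2?

A: The computation finds C2-O1 with a bond order of 1.45 at the saddle and O4-C2 with a bond order of 1.45. Next come C3-C6 with a bond order of 1.29 and O1-H6 with a bond order of 0.30.

B: And C3-O4?

A: Its computed bond order gives C3-O4 with a bond order of 0.28. The geometries show C3-O4 at 1.44 Å at the path's start and C3-O4 at 2.07 Å in the transition state. The guess of 2.10 Å for C3-O4 turned out 0.03 Å too long.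

B: That leaves C6-H6.

A: Here the bond order gives C6-H6 with a bond order of 0.51. In the computed structures we find a C6-H6 separation of 1.09 Å at the path's reactant end and C6-H6 at 1.26 Å in the transition state. The guess of 1.30 Å for C6-H6 turned out 0.04 Å too long. The drawing leaves out a hydrogen bond from the former H6 to a hydroxyl oxygen, present at the end. A hydrogen bond that is not drawn joins a hydroxyl hydrogen to O4 in the transition structure and at the end. Thermal terms stem from the uncorrected potential.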